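The question is how the reaction `O=[C:4]=[CH2:3].c1coc([C:5]#[CH:1])c1>>O=[C:4]1[CH2:3][CH:1]=[C:5]1c1ccco1` runs, bond by bond, and what it costs in energy.

Read off the structures, C4 carries the oxygen and is double-bonded to the methylene end C3. C5 bears the furan ring, and C1 at the other end of the triple bond bears one hydrogen. Two bonds form, C3-C1 and C4-C5. C3-C4 drops to a single bond, and C5-C1, drawn triple in the alkyne, is drawn double in the ring. The product has a four-membered ring with a ketone carbonyl, and the furan ring stands on one of its alkene carbons. As drawn, from left to right, this step is a [2+2] cycloaddition of a ketene with an alkyne to a cyclobutenone.

From the structures the forecaster reasoned that the ketene would be the electrophilic partner, with its positive end at C4. The forecaster argued that the furan ring would enrich the triple bond and would stabilize positive charge on C5. The first real bonding event should be between C4 and C5. C3-C1 should lag well behind and should form mostly past the transition state, with the ketene fragment rotating to let C3 meet C1. The forecaster expected one transition state with a flat descending region behind it, which it would call a two-stage path. That transition state should lie roughly midway in overall progress. The forecaster reasoned that an alkyne would demand more distortion than an alkene and would give a higher barrier, and it expected the furan ring to lower that barrier somewhat.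

Turning to the calculation, unless something else is named, an energy here is an electronic energy at B3LYP-D3(BJ)/def2-SVP in the gas phase, and a barrier is counted from the complex of the two partners. Bond orders are Wiberg bond orders in the IAO basis and charges are IAO charges.

Look at C4-C5 and C3-C1 on the climb. 24% into the stretch of the path in which the bonds change, the electronic energy at B3LYP-D3(BJ)/def2-SVP in the gas phase stands at 26.1 kcal/mol above the complex of the two partners; C3-C1 is 2.62 Å long (bond order 0.10), C4-C5 is 1.97 Å long (0.30).

Where does the transition state lie? The transition state lies at 39% of the stretch of the path in which the bonds change. The climb comes out as a 34.3 kcal/mol barrier in electronic energy above the complex of the two partners at ωB97M-V/def2-TZVP//B3LYP-D3(BJ)/def2-SVP in the gas phase. Beside it stands a 29.5 kcal/mol barrier in electronic energy above the complex of the two partners at B3LYP-D3(BJ)/def2-SVP in the gas phase. The blind forecast of 29.0 kcal/mol for the barrier in electronic energy above the complex of the two partners at B3LYP-D3(BJ)/def2-SVP in the gas phase was 0.5 kcal/mol too low, which counts as a hit.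

For the position of the saddle point, the blind forecast that the transition state would be central holds: the two forming bonds have made 42% of their change in bond order at the transition state, on average: by that measure (under 40% early, over 60% late) it is central; where it lies on the way, in per cent of the stretch, is another measure.

Do C4-C5 and C3-C1 change together or one after the other? The blind forecast that C4-C5 would change before C3-C1 along the path holds: along the path C4-C5 changes before C3-C1. C4-C5 reaches half of its change at 35% of the stretch of the path in which the bonds change, and C3-C1 reaches half of its change at 52% of that stretch.

On the shape of the path, the blind forecast that the path would run in two stages does not hold: the path has a single stage.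

Look again at C3-C1 and C4-C5 on the way down. 98% into the stretch of the path in which the bonds change, the electronic energy at B3LYP-D3(BJ)/def2-SVP in the gas phase stands at 15.2 kcal/mol below the complex of the two partners; C3-C1 is 1.69 Å long (bond order 0.94), C4-C5 is 1.50 Å long (0.96). The point at 98% of that stretch is not the path's end: its energy stands 25.0 kcal/mol above the minimum at the product end of the path. The calculation gives a -40.2 kcal/mol reaction energy in electronic energy between the minima at the two ends of the path at B3LYP-D3(BJ)/def2-SVP in the gas phase.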